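The bonds to be made and broken can be read from the reaction as drawn, `C1CC(C[C:5](=[O:3])[CH2:6][SiH3:9])C1>>C1CC(C[C:5]([O:3][SiH3:9])=[CH2:6])C1`: Si9-O3 forms and Si9-C6 breaks. The step drawn here, read from left to right, is a 1,3-shift of a silyl group from carbon to oxygen.

The left-hand structure, `[O:3]=[C:5]([CH2:6][SiH3:9])CC1CCC1`, is a ketone. Its carbonyl carbon is C5 and its carbonyl oxygen is O3. C5 has two carbon neighbours. One is C6, a methylene carbon that bears the silyl group through Si9. The other is an unlabelled methylene carbon, which links C5 to a cyclobutane ring. That ring has four carbons, is saturated, and is attached to the linking methylene group through one ring carbon. Its bonds are drawn alike on both sides of the arrow.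

The right-hand structure, `[CH2:6]=[C:5](CC1CCC1)[O:3][SiH3:9]`, is a silyl enol ether. Here O3 is bonded to C5 and to Si9, and C6 is a methylene end, joined to C5 by a double bond and free of silicon. Si9 has moved between two atoms that are both attached to C5, while C6 and O3 are bonded to each other in neither structure. As drawn, C6-C5 rises to a double bond, and C5-O3 drops to a single bond. The carbonyl group of the ketone is thus gone from the right-hand structure, and a carbon-carbon double bond stands in its place.

The substituents at the reacting atoms are few and plain. Si9 bears three hydrogens in both structures, and its fourth bond goes to C6 on the left and to O3 on the right. C6 bears two hydrogens on both sides. C5 bears no hydrogen on either side, and its remaining substituent on both sides is the methylene group that carries the cyclobutane ring. O3 bears no hydrogen on either side. Both structures are neutral, with no formal charge on any atom, and no hydrogen changes its position. The molecule contains one oxygen and one silicon, and all its other atoms are carbon and hydrogen. The two structures are isomers, made of the same atoms and differing in how Si9, O3, C5 and C6 are connected.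

Energies are electronic, at B3LYP-D3(BJ)/def2-SVP in the gas phase, counted from the minimum at the reactant end of the path; how far a bond has come means the share made of its change in Wiberg bond order between the path's two ends. 31.4 kcal/mol up to the saddle point, -5.5 kcal/mol from end to end of the path. The saddle point in numbers: Si9-O3 1.93 Å (bond order 0.45) and Si9-C6 2.25 Å (bond order 0.42). The 171 steps of its class, computed alike, have a median of 54% for how far the two forming and breaking bonds have come at the saddle point, and eight of ten lie between 52% and 55%; here it is 55% on the mean: this step lies at the upper edge of that span, within a point of its end. Halved at the median of their reaction energies, -7.8 kcal/mol, these steps show a median of 53% at the saddle points of the more downhill half and of 55% in the other half: in this class the bonds have come less far at the saddle points of the more downhill steps; this step is of the less downhill half. Three classes computed alike, in the order of their median reaction energies, each with that median and with the median of how far the bonds have come at its saddle points: 259 steps of the kind a loss of carbon dioxide from a dioxazolone to an isocyanate (the Lossen type): -46.1 kcal/mol, 45%; 198 steps of the kind a transfer of two hydrogens from formic acid to a carbonyl group, drawn as one step: -17.6 kcal/mol, 42%; this step's own class, 171 steps: -7.8 kcal/mol, 54%. Eight of ten or more of the steps of this step's class keep within 2 points of its median; allow for as much on a next step of the class; less far the more downhill that next step is.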